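`O=[C:3]1[CH2:9][C@@:1](C2CC2)(C(F)(F)F)[O:7]1`

A: C1 carries a trifluoromethyl group and a cyclopropyl group. Its ring neighbours are C9, a methylene carbon, and O7, the ring oxygen. C3, the carbonyl carbon, binds both C9 and O7 and also holds the exocyclic oxygen. The reactant is a beta-lactone with a four-membered ring. The step as drawn is `O=[C:3]1[CH2:9][C@@:1](C2CC2)(C(F)(F)F)[O:7]1>>O=[C:3]=[CH2:9].FC(F)(F)[C:1](C1CC1)=[O:7]`.

B: Which ring bonds go, and what is left on each side?

A: C9-C1 and O7-C3 break. C3 and C9 stay joined in `[CH2:9]=[C:3]=O`, and C1 and O7 stay joined in `[O:7]=[C:1](C1CC1)C(F)(F)F`. The trifluoromethyl group and the cyclopropyl group stay on C1. C9-C3 rises to a double bond, and C1-O7 rises to a double bond. The step drawn here, read from left to right, is a [2+2] cycloreversion of a beta-lactone to a ketene and a carbonyl compound.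

B: With only those structures in hand, what would one expect of the charges and of the bond that goes first?

A: The forecaster reasoned that stretching C9-C1 first would leave a cation-like centre on C1. It thought that the cyclopropyl group would support such a centre, but it also thought that the trifluoromethyl group would strongly oppose it. The forecaster reasoned that breaking O7-C3 first would put negative character on O7 and positive character on C3. It judged that the trifluoromethyl group would favour charge on oxygen. It also judged the carbon-oxygen bond to be the more polarised of the two and mistook it for the weaker, though an ester's acyl-oxygen bond is stronger than such a carbon-carbon single bond. It therefore expected O7-C3 to stretch first and C9-C1 to break late.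

B: And the shape of the path and the height of the climb?

A: The forecaster reasoned that the product side would lie high in energy, so it expected the transition state to be late. It thought that the carbonyl forming at C1 would pay for part of the climb and no more. The forecaster inferred a figure for the barrier from those same arguments. It pictured a path through one transition state in two recognisable stages, with one bond cleaving before the other.

B: Then to the calculation. What conventions do its numbers stand on?

A: From here on, energies are given in electronic energy at B3LYP-D3(BJ)/def2-SVP in the gas phase, unless something else is named, and a barrier is counted from the minimum at the reactant end of the path. Throughout, by bond order is meant the Wiberg bond order in the IAO basis.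

B: What do the two breaking bonds look like at a point on the climb?

A: Take the ring bonds C9-C1 and O7-C3 as the things to watch. 23% into the stretch of the path in which the bonds change, the electronic energy at B3LYP-D3(BJ)/def2-SVP in the gas phase stands at 29.2 kcal/mol above the minimum at the reactant end of the path; C9-C1 is 1.80 Å long (bond order 0.83), O7-C3 is 1.62 Å long (0.75).

B: Where along the stretch is the summit?

A: The transition state comes at 58% of the stretch of the path in which the bonds change. The ring bonds at the saddle point come next. 58% into the stretch of the path in which the bonds change, the electronic energy at B3LYP-D3(BJ)/def2-SVP in the gas phase stands at 52.4 kcal/mol above the minimum at the reactant end of the path; C9-C1 is 2.13 Å long (bond order 0.38), O7-C3 is 1.94 Å long (0.32).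

B: And how high is that summit at each of the two levels?

A: The calculation finds a barrier in electronic energy above the minimum at the reactant end of the path at B3LYP-D3(BJ)/def2-SVP in the gas phase that comes to 52.4 kcal/mol. Right beside it stands a barrier in electronic energy above the minimum at the reactant end of the path at ωB97M-V/def2-TZVP//B3LYP-D3(BJ)/def2-SVP in the gas phase that comes to 56.2 kcal/mol. The blind forecast of 40.0 kcal/mol for the barrier in electronic energy above the minimum at the reactant end of the path at B3LYP-D3(BJ)/def2-SVP in the gas phase came out 12.4 kcal/mol too low.

B: Where does the saddle point sit, going by the bonds?

A: On its position, the blind forecast that the transition state would be late holds: judged by how far the bond changes have come, the transition state is late.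

B: Do the two ring bonds change together or one after the other?

A: O7-C3 reaches half of its change at 45% of the stretch of the path in which the bonds change, and C9-C1 reaches half of its change at 51% of that stretch. As for the sequence, the blind forecast that O7-C3 would change before C9-C1 along the path has the numbers leaning in its favour: they put O7-C3 ahead, though not by enough on every measure for a firm call. The forecast that the path would run in two stages does not hold: the path runs in one stage.

B: What is left to see past the saddle point?

A: Past the transition state, 97% into the stretch of the path in which the bonds change, the electronic energy at B3LYP-D3(BJ)/def2-SVP in the gas phase stands at 39.7 kcal/mol above the minimum at the reactant end of the path; C9-C1 is 2.49 Å long (bond order 0.07), O7-C3 is 2.34 Å long (0.05). At 97% of that stretch the path is not yet at its end: the energy there lies 12.6 kcal/mol above the minimum at the product end of the path. The calculation gives a 27.1 kcal/mol reaction energy in electronic energy between the minima at the two ends of the path at B3LYP-D3(BJ)/def2-SVP in the gas phase.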